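`CCC[C:9](=[C:6]=[O:2])[C:10](C)=[O:5].[CH:4]#[CH:1]`

As drawn, C9 carries the propyl chain and stands between the ketene carbon C6 and the acetyl carbon C10: `CCC[C:9](=[C:6]=[O:2])[C:10](C)=[O:5].[CH:4]#[CH:1]>>CCC[c:9]1[c:6](=[O:2])[cH:1][cH:4][o:5][c:10]1C`. Acetylene, `[CH:4]#[CH:1]`, brings in C1 and C4. O5-C4 forms and C6-C1 forms, and these two new bonds close the ring of the product, `CCC[c:9]1[c:10](C)[o:5][cH:4][cH:1][c:6]1=[O:2]`. The second member, `C[C:10](=[O:5])[C:9](=[C:6]=[O:2])c1ncco1`, has an oxazol-2-yl ring on C9 in place of the propyl chain, with the acetyl group and the ketene left as they were. C9 is not one of the atoms joined to acetylene, and it stands right next to C6, which is.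

From the structures alone, one would expect the oxazol-2-yl ring to pull electron density from C9 and hence from C6. The forecaster reasoned that this would lower the empty orbital of the conjugated ketene system and bring the barrier down. It reasoned that the propyl chain would push that orbital up. The forecaster expected the oxazol-2-yl member to have the lower barrier. It expected the loss of the ring's conjugation on forming the product to take back part of the gain, but that premise is mistaken, as the ring stays conjugated with the new pyranone through C9.

What follows is electronic energy at ωB97M-V/def2-TZVP on geometries from B3LYP-D3(BJ)/def2-SVP in the gas phase wherever nothing else is named, with each barrier counted from the separated molecules. The blind forecast that the oxazol-2-yl member would have the lower barrier holds: the barrier in electronic energy above the separated molecules at ωB97M-V/def2-TZVP//B3LYP-D3(BJ)/def2-SVP in the gas phase for the oxazol-2-yl member, 22.4 kcal/mol, is lower than that for the propyl member, 25.0 kcal/mol. Set side by side, the barrier in electronic energy above the separated molecules at ωB97M-V/def2-TZVP//B3LYP-D3(BJ)/def2-SVP in the gas phase of the oxazol-2-yl member lies 2.6 kcal/mol below that of the propyl member. On the size of that gap, the blind forecast of 2.0 kcal/mol for the gap by which the oxazol-2-yl member would lie below the other, both barriers taken in electronic energy above the separated molecules at ωB97M-V/def2-TZVP//B3LYP-D3(BJ)/def2-SVP in the gas phase, came out 0.6 kcal/mol too small, which counts as a hit.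

Now the transition states. Bond orders are Wiberg bond orders in the IAO basis and charges are IAO charges, at B3LYP-D3(BJ)/def2-SVP. The transition state is early in both members. C6 stands next to the changed group, and C6-C1 is the bond to ask about next. At the transition state of the oxazol-2-yl member, C6-C1 is further along than O5-C4. The atom C6 itself shows a charge of 0.43 e on C6 at the transition state of the propyl member, and the other member shows a charge of 0.45 e on C6 at the transition state of the oxazol-2-yl member. Across the rest of the reacting atoms and bonds, the two members are about the same in the mean share of their change in bond order that the two forming bonds have made, the charge on O5, the charge on C4, the charge on C1 and the synchronicity, all at the transition state.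

At the product end of the step, the reaction energy in electronic energy between the separate, relaxed molecules of the two sides at ωB97M-V/def2-TZVP//B3LYP-D3(BJ)/def2-SVP in the gas phase for the propyl member, -59.0 kcal/mol, is lower than that for the oxazol-2-yl member, -57.3 kcal/mol. For a second look at the barriers, the barrier in electronic energy above the separated molecules at B3LYP-D3(BJ)/def2-SVP in the gas phase for the oxazol-2-yl member, 15.2 kcal/mol, is lower than that for the propyl member, 18.2 kcal/mol.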